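`O=[C:3]1C(O)(O)C[CH2:5]1.[CH2:8]=[CH2:4]`

Notes to self, groups at the reacting atoms to start with. C3 is a ketone carbon in a four-membered carbon ring, and it carries the carbonyl oxygen. Its two ring neighbours are a carbon bearing two hydroxyl groups and the methylene C5. The other neighbour of C5 is one further methylene, which closes the ring at the carbon with the two hydroxyl groups. C4 and C8 are the two ends of ethene, each a methylene bearing only hydrogen beside the double bond. The reaction as drawn: `O=[C:3]1C(O)(O)C[CH2:5]1.[CH2:8]=[CH2:4]>>O=[C:3]1C(O)(O)C[CH2:5][CH2:8][CH2:4]1`. In this step two carbon-carbon bonds form, a carbon-carbon bond breaks and a carbon-carbon double bond becomes a single bond; the steps of its class, steps that start from two molecules, taken from a public data set and computed anew, all share this pattern of bonds between the same elements. The sorting looks at the changing bonds and at which of them share an atom, at nothing beyond in the molecules; the members hold up to 10 non-hydrogen atoms.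

Now the account with labels. The ring bond C5-C3 breaks, the one between the ketone carbon and its methylene neighbour. C4-C3 forms at one end of ethene, C5-C8 forms at the other end, and C4-C8 drops to a single bond. At the saddle point the reacting atoms C3, C4, C8 and C5 make up a four-membered ring. Ethene ends up inserted into the old ring, so the four ring carbons of `O=[C:3]1[CH2:5]CC1(O)O` and the two carbons of `[CH2:8]=[CH2:4]` make up the six-membered carbon ring of `O=[C:3]1[CH2:4][CH2:8][CH2:5]CC1(O)O`. What is new in it: C3 now bears C4 as its ring neighbour, C5 bears C8, and C4 and C8 are two methylenes joined by a single bond. In this class two molecules meet at the saddle point; level, geometries and harmonic frequencies: B3LYP-D3(BJ)/def2-SVP; ideal gases, 298.15 K, 1 atm each; barriers count from the separated molecules. A Gibbs free energy of activation adds to the electronic barrier the changes in zero-point energy, thermal enthalpy and, times minus the temperature, entropy. This step's barrier goes from 46.0 kcal/mol in electronic energy to 60.1 kcal/mol in free energy: by +14.1 kcal/mol. The entropy term alone comes to +13.7 kcal/mol: at the saddle point two molecules move as one unit, and free motion has turned into vibration. In the 186 steps counted for this class the median correction is +13.8 kcal/mol, four in five from +12.2 kcal/mol to +15.2 kcal/mol; this step's correction lies inside that range. On a further step of the class add 13.8 kcal/mol to the electronic barrier and keep a margin of 1.6 kcal/mol: that held in at least four of five counted steps. Checked on this step itself: 59.8 kcal/mol from the rule, 60.1 kcal/mol from the calculation, a distance of 0.3 kcal/mol, inside the margin.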